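How far along its path does the saddle point of this step lie, and does the step go with the others of its class?

Good question, and the place to begin is the drawing itself, with the groups that sit on and next to the reacting atoms: `[CH2:4]=[O+:3][O-:5].CC(C)[OH:1]>>CC(C)[O:1][CH2:4][O:3][OH:5]`.

As drawn, from left to right, this step is a gas-phase addition of the O-H bond of a single water or alcohol molecule across a carbonyl oxide.

Take the partners one at a time. On the left stands the carbonyl oxide, `[CH2:4]=[O+:3][O-:5]`, a chain of three heavy atoms: C4, O3 and O5. C4 is its carbon end, a methylene end. It carries two hydrogens and its double bond to O3, and it bears no alkyl group or other substituent. O3 is the middle atom, with a formal positive charge, and it is bonded to C4 and O5. O5 is the terminal oxygen, with a formal negative charge and nothing further attached.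

The other partner is `CC(C)[OH:1]`, a secondary alcohol. Its oxygen, O1, carries H1 on one side and an isopropyl group on the other. The carbon next to O1 bears one hydrogen and two methyl groups. That group takes no part in the bond changes and comes through intact into the product, `CC(C)OCOO`.

Now read across the arrow, atom by atom. Two bonds form and one breaks. C4-O1 forms, a new carbon-oxygen bond that joins the two partners. O1-H1 breaks, and O1 trades its hydrogen for a carbon. O5-H1 forms, and the terminal oxygen picks up that same hydrogen. In the same step C4-O3 drops to a single bond. The oxygen-oxygen bond is drawn single on both sides, and it stays in place.

Look at what the product carries. C4 is still a methylene carbon, now standing between two oxygens. On one side sits O1 with its isopropyl group, and on the other sits O3, which leads on to O5 and H1, a hydroperoxide group. The formal charges of the carbonyl oxide are gone, and the product is drawn neutral at every atom.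

The three bonds to watch along the path are C4-O1, O5-H1 and O1-H1.

A bond's progress is the share made of its change in Wiberg bond order from end to end of the path; the energies, electronic, in the gas phase, at B3LYP-D3(BJ)/def2-SVP, count from the complex of the two partners.

2.8 kcal/mol up to the saddle point, -40.5 kcal/mol from end to end of the path.

At the saddle point C4-O1 measures 2.06 Å (bond order 0.31), O5-H1 measures 1.59 Å (bond order 0.20) and O1-H1 measures 1.03 Å (bond order 0.67).

The 79 steps of its class, computed alike, have a median of 27% for how far the three forming and breaking bonds have come at the saddle point, and eight of ten lie between 20% and 32%; here it is 18% on the mean: this step lies under the lower end of that span.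

Up to a reaction energy of -31.0 kcal/mol, their median, these steps make up the more downhill half, with saddle points at a median of 23%; the other half at 29%: in this class the bonds have come less far at the saddle points of the more downhill steps; this step is of the more downhill half.

Its class beside two others computed alike, in the order of their median reaction energies; each gives that median and the median of how far the bonds have come at the saddle points: a 1,3-dipolar cycloaddition of a nitrile ylide to a nitrile, 37 steps: -58.2 kcal/mol, 23%; this step's class, 79 steps: -31.0 kcal/mol, 27%; an electrocyclic ring opening of a cyclobutenone to a vinylketene, 709 steps: -1.0 kcal/mol, 59%.

A next step of this step's class has 7 points to allow for around the class's median: eight of ten or more of its steps keep within that; less far the more downhill that next step is.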